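Read the groups on the reacting atoms straight off the drawing: `O=[S@:3](C1CCC1)[O:7][CH2:2][CH:9]=[CH2:8]>>O=[S@@:3](C1CCC1)([CH2:8][CH:9]=[CH2:2])=[O:7]`. The step drawn here, read from left to right, is a [2,3] rearrangement of an allyl sulfinate to an allyl sulfone. What sits on the sulfur? In the reactant, S3 carries a doubly bonded oxygen, a cyclobutyl group and O7, which links it to the allyl chain. That chain starts at the methylene carbon C2 on O7, continues to C9, which bears one hydrogen, and ends in the terminal methylene carbon C8, double-bonded to C9. Which bonds change? C8-S3 forms and C2-O7 breaks. C8-C9 drops to a single bond, C9-C2 rises to a double bond, and O7-S3 rises to a double bond. What do you find in the product? S3 carries two doubly bonded oxygens, the cyclobutyl group and C8, and the allyl chain ends in the terminal methylene carbon C2. At the saddle point, the reacting atoms S3, O7, C2, C9 and C8 form a ring of five atoms. The geometries are those optimised in the gas phase, and a solvent model enters by single-point energies on them; barriers are told in electronic energy, at B3LYP-D3(BJ)/def2-SVP; each barrier stands above the reactant at its lowest located minimum. For this step the calculation gives a barrier of 33.2 kcal/mol in a conductor-like polarizable continuum model of acetonitrile and of 34.0 kcal/mol in the SMD (solvation model based on density) continuum model of acetonitrile, and the shift is +0.8 kcal/mol. Looking at all 96 counted steps of this class, eight of ten shifts lie from +0.3 kcal/mol to +0.9 kcal/mol, around a median of +0.5 kcal/mol; this step is one of the counted; it lies within that span. Turning to a further step of this class, add 0.5 kcal/mol to the value in the conductor-like model of acetonitrile, and the result estimates that step's barrier in the SMD model of acetonitrile, in most cases within 0.4 kcal/mol (so far does the span reach from its median); the margin tells how well the one model's barrier can stand in for the other's, nothing on either model's accuracy; the margin of this class is larger than half of its median shift (0.4 kcal/mol against 0.5 kcal/mol): in eight of ten counted steps the barrier shifts the same way, by +0.3 kcal/mol at one end and +0.9 kcal/mol at the other. Carried out on this step, the rule gives 33.2 kcal/mol plus 0.5 kcal/mol, that is 33.7 kcal/mol; the barrier computed in the SMD model of acetonitrile is 34.0 kcal/mol, so that 0.3 kcal/mol lies between the two, inside the margin; had nothing been added, 0.8 kcal/mol would lie between the two.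

How often such an estimate holds was counted on some computed cases of the class; for further cases it may hold less often.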